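A: Start with the drawn reaction: `Fc1cc[c:3]([C:9](=[O:4])[N-:2][Cl:8])cc1>>Fc1cc[c:3]([N:2]=[C:9]=[O:4])cc1.[Cl-:8]`. C9 carries O4, N2 and the ring carbon C3. N2 carries the formal negative charge and Cl8.

B: Which bonds must change?

A: C3-N2 forms, while C3-C9 and N2-Cl8 break. The products are the isocyanate `O=C=Nc1ccc(F)cc1` and chloride.

B: And what differs between the two reactions?

A: One group. The reactant `[O:4]=[C:9]([N-:2][Cl:8])[c:3]1ccc(F)cc1` has fluorine on the ring position para to C3, and `[O:4]=[C:9]([N-:2][Cl:8])[c:3]1ccc(C(F)(F)F)cc1` has a trifluoromethyl group there. C3 is a reacting atom. The substituent sits across the ring from it, on an atom where no bond changes.

B: What would one expect from the structures?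

A: The forecaster pictured the ring bridging C9 and N2 through C3. It reasoned that the ring should supply electron density to that arrangement. Groups pulling density out of the ring should raise the barrier. Fluorine was thought to balance its withdrawing and donating effects. The trifluoromethyl group should withdraw with nothing to compensate. The forecaster expected the 4-fluorophenyl member to have the lower barrier. It also guessed a size for the gap.

The level is ωB97M-V/def2-TZVP//B3LYP-D3(BJ)/ma-def2-SVP (with p functions on hydrogen) in a conductor-like polarizable continuum model of water and the energies are given in electronic energy, unless something else is named; a barrier is counted from the reactant at its lowest located minimum; the geometries were optimised in that medium too. The blind forecast that the 4-fluorophenyl member would have the lower barrier holds: the barrier in electronic energy above the reactant at its lowest located minimum at ωB97M-V/def2-TZVP//B3LYP-D3(BJ)/ma-def2-SVP (with p functions on hydrogen) in a conductor-like polarizable continuum model of water for the 4-fluorophenyl member, 22.2 kcal/mol, is lower than that for the 4-(trifluoromethyl)phenyl member, 23.6 kcal/mol.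

B: And the size of the gap?

A: The blind forecast of 2.0 kcal/mol for the gap by which the 4-fluorophenyl member would lie below the other, both barriers taken in electronic energy above the reactant at its lowest located minimum at ωB97M-V/def2-TZVP//B3LYP-D3(BJ)/ma-def2-SVP (with p functions on hydrogen) in a conductor-like polarizable continuum model of water, came out 0.6 kcal/mol too large, which counts as a hit.

B: Stated plainly, from one member to the other?

A: The barrier in electronic energy above the reactant at its lowest located minimum at ωB97M-V/def2-TZVP//B3LYP-D3(BJ)/ma-def2-SVP (with p functions on hydrogen) in a conductor-like polarizable continuum model of water of the 4-fluorophenyl member lies 1.4 kcal/mol below that of the 4-(trifluoromethyl)phenyl member.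

B: The ring is what moves. How do the two bonds at C3 stand at the transition state?

A: Bond orders are Wiberg bond orders in the IAO basis, at B3LYP-D3(BJ)/ma-def2-SVP (with p functions on hydrogen). C3-N2 and C3-C9 are about equally far along at the transition state of the 4-fluorophenyl member, and at the transition state of the 4-(trifluoromethyl)phenyl member, C3-C9 and C3-N2 are about equally far along.

B: Now N2-Cl8, the bond to the leaving chloride.

A: At the transition state of the 4-fluorophenyl member, C3-N2 is less advanced than N2-Cl8, and N2-Cl8 is further along than C3-C9 at the transition state of the 4-fluorophenyl member.

B: And with the trifluoromethyl group on the ring?

A: N2-Cl8 is further along than C3-N2 at the transition state of the 4-(trifluoromethyl)phenyl member, and N2-Cl8 is further along than C3-C9 at the transition state of the 4-(trifluoromethyl)phenyl member.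

B: What about the distances themselves, and how evenly the bonds change?

A: The two members are about the same in the C3-N2 distance, the C3-C9 distance, the N2-Cl8 distance, the mean share of their change in bond order that the three forming and breaking bonds have made and the synchronicity, all at the transition state.

B: Where does each transition state sit on the path?

A: The transition state is central in both members.

B: Where does the step end?

A: Both members end at an isocyanate beside chloride, and the reaction energy in electronic energy between the separate, relaxed molecules of the two sides at ωB97M-V/def2-TZVP//B3LYP-D3(BJ)/ma-def2-SVP (with p functions on hydrogen) in a conductor-like polarizable continuum model of water for the 4-(trifluoromethyl)phenyl member, -34.6 kcal/mol, and that for the 4-fluorophenyl member, -34.3 kcal/mol, are about the same.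

B: And the barriers at the level used for the geometries?

A: The barrier in electronic energy above the reactant at its lowest located minimum at B3LYP-D3(BJ)/ma-def2-SVP (with p functions on hydrogen) in a conductor-like polarizable continuum model of water for the 4-(trifluoromethyl)phenyl member, 16.1 kcal/mol, is higher than that for the 4-fluorophenyl member, 14.6 kcal/mol.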